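`[CH:4]#[N+:7][CH2-:9].CN(C)[CH:2]=[CH2:3]`

Let us start with the bonds. Two new bonds have to be made: C4-C2 forms and C9-C3 forms. Nothing on the list of drawn bonds is cut outright. On the board we have the three-atom partner `[CH:4]#[N+:7][CH2-:9]`, in which C4 is drawn with a triple bond to the positively charged N7 and N7 carries the methylene carbon C9 with its formal negative charge. Beside it stands the alkene `CN(C)[CH:2]=[CH2:3]`, where C2 bears the dimethylamino group and C3 is the unsubstituted methylene end. The whole change is `[CH:4]#[N+:7][CH2-:9].CN(C)[CH:2]=[CH2:3]>>CN(C)[C@@H:2]1[CH:4]=[N:7][CH2:9][CH2:3]1`.

Now we read the product, `CN(C)[C@@H:2]1[CH:4]=[N:7][CH2:9][CH2:3]1`. It is a five-membered ring. Going round it we meet C2, C4, N7, C9 and C3, and then we are back at C2. The dimethylamino group is still on C2, which is now a stereocentre bonded to C4. C2-C3 drops to a single bond as drawn. In the product N7 is drawn with a double bond to C4 and a single bond to C9, and the formal charges are gone.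

What do we want to know? How high is the climb? Where on the path does the transition state lie? How long are the two forming bonds there, and what are their bond orders? Does the path show one stage or several? And how do the two forming bonds stand close to the product end?

We need two conventions on the board. For the energies, barriers are counted from the complex of the two partners; unless something else is named they are given in electronic energy, in the gas phase, at B3LYP-D3(BJ)/def2-SVP. For the bonding, the bond orders are of Wiberg's kind, in the IAO basis.

We walk from the reactant end and stop at the top of the profile, looking at the two carbon-carbon contacts between the partners. In the calculation, at 30% of the stretch of the path in which the bonds change the electronic energy at B3LYP-D3(BJ)/def2-SVP in the gas phase is 11.8 kcal/mol above the complex of the two partners, with C4-C2 at 2.69 Å (bond order 0.19), C9-C3 at 2.24 Å (0.34). This stop is the saddle point itself: the transition state lies at 30% of the stretch of the path in which the bonds change. As a verdict on its character, judged by how far the bond changes have come, the transition state is early.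

For the climb we write down a barrier of 11.8 kcal/mol in electronic energy above the complex of the two partners at B3LYP-D3(BJ)/def2-SVP in the gas phase. On the same geometries the second method yields a barrier of 12.9 kcal/mol in electronic energy above the complex of the two partners at ωB97M-V/def2-TZVP//B3LYP-D3(BJ)/def2-SVP in the gas phase.

Next question: is there a pause anywhere on the way to the ring? The computed profile says that along the path the bonds change in one stage. For each new bond we can also mark its midpoint. For one contact, C9-C3 is half changed at 39% of the stretch of the path in which the bonds change. For the other, C4-C2 is half changed at 57% of that stretch.

What is left is the product end. There we look once more at the same two distances, at their bond orders, and at the energy relative to our zero. Close to the finished ring, at 96% of the stretch of the path in which the bonds change the electronic energy at B3LYP-D3(BJ)/def2-SVP in the gas phase is 41.9 kcal/mol below the complex of the two partners, with C4-C2 at 1.79 Å (bond order 0.85), C9-C3 at 1.56 Å (0.98).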